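The drawing to work from is `o1c(-c2c(CC)[c:9]c(cc2)N(C(=O)C(=O)NC(C)(C)C)C[CH:1]=[CH2:8])cnc1>>CC(C)(NC(C(=O)N1c2[c:9]([CH2:8][CH:1]C1)c(CC)c(-c1ocnc1)cc2)=O)C`. C9 is the ring carbon with the open valence. On one side it has the ring carbon carrying the ethyl group, and on the other the ring carbon carrying the nitrogen. That nitrogen holds the oxalamide group with its tert-butyl end, and also the allyl group, whose inner alkene carbon is C1 and whose terminal carbon is C8. The oxazole ring stands further round the arene. The new bond is C8-C9, and C8-C1 falls to a single bond. In the product, C1 is drawn as the carbon with the open valence. What happens here is a closure of a six-membered ring by an aryl radical onto an allyl group.

The forecaster reasoned that an aryl radical is very reactive and that the new bond should be strong. It expected a long forming bond at the saddle point, slightly shortened by the tether. The forecaster thought the short tether would have to bend to bring C8 to the radical orbital, and that this bending should cost energy. It assumed that the neighbouring ethyl group would add a small penalty. A low barrier was expected, though one above that of simple aryl additions.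

The alkene carbons give a C8-C1 separation of 1.32 Å at the path's start. The saddle point has C8-C9 of length 2.34 Å in the transition structure, next to C8-C1 measuring 1.34 Å at the transition state. The two bonds then show a C8-C9 separation of 1.51 Å at the product end and C8-C1 measuring 1.49 Å at the product end. The blind forecast of 2.32 Å for C8-C9 at the saddle point proved 0.02 Å too short.

Now the energy. Gas-phase electronic energy is meant, measured from the path's first minimum. Both geometries and energies were obtained with a neural network potential, OrbMol v2. The step faces a 4.4 kcal/mol barrier. On the height of that climb, the blind forecast of 7.5 kcal/mol for the barrier turned out 3.1 kcal/mol too high. The balance of the whole step is a -38.5 kcal/mol reaction energy, between the minima at either end. The path was followed from one initial conformer. The potential approximates ωB97M-V in def2-TZVPD.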